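`c1ccc([CH:5]=[N+:7]=[N-:3])cc1.FC(F)(F)[C:8]#[CH:2]>>FC(F)(F)[C:8]1=[CH:2][C@@H:5](c2ccccc2)[N:7]=[N:3]1`

`COc1ccc([CH:5]=[N+:7]=[N-:3])cc1.FC(F)(F)[C:8]#[CH:2]>>COc1ccc([C@@H:5]2[N:7]=[N:3][C:8](C(F)(F)F)=[CH:2]2)cc1`

The two reactions drawn here belong to one class: read from left to right, each is a 1,3-dipolar cycloaddition of a diazo compound to an alkyne.

One thing differs between the two structures: the phenyl member has a plain phenyl ring on C5, and the 4-methoxyphenyl member has a methoxy group on that ring, at the carbon opposite the one bonded to C5. C5 gains a bond in both reactions, and the aryl group sits directly on it. The methoxy group stands further off, on the opposite side of the ring, with no labelled atom next to it.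

Each member starts from a diazo compound: C5 carries one hydrogen and the aryl group and is double-bonded to N7, which is double-bonded to the terminal N3. Formal charges are plus on N7 and minus on N3. The partner is the same alkyne in both: C2 carries hydrogen, C8 carries the trifluoromethyl group, and C2-C8 is a triple bond.

Two bonds form: C5-C2 and N3-C8. No bond is drawn as lost outright. C5-N7 is double in the diazo compound and single in the product; C2-C8 is triple in the alkyne and double in the product. N3-N7 is drawn double on both sides.

The products are five-membered rings of C5, N7, N3, C8 and C2, with two neighbouring nitrogens. C5 is a saturated ring carbon holding hydrogen and the aryl group, C8 holds the trifluoromethyl group, and C2 keeps its hydrogen.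

Both levels are asked on one set of geometries, optimised at B3LYP-D3(BJ)/def2-SVP; the two barriers have one kind of zero: the separated molecules; no lower barrier is named where the two lie within 1.0 kcal/mol; the barriers are told in electronic energy, in the gas phase.

The phenyl member's barrier stands at 14.5 kcal/mol and the 4-methoxyphenyl member's at 13.5 kcal/mol at B3LYP/def2-SVP: the two lie 1.0 kcal/mol apart, too close to call.

At B3LYP-D3(BJ)/def2-SVP, the phenyl member has a barrier of 8.4 kcal/mol and the 4-methoxyphenyl member one of 7.3 kcal/mol; between the two lies a gap of 1.1 kcal/mol, the 4-methoxyphenyl member being the lower.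

From B3LYP/def2-SVP to B3LYP-D3(BJ)/def2-SVP the phenyl member's barrier moves by -6.1 kcal/mol and the 4-methoxyphenyl member's by -6.2 kcal/mol; the gap between the two, counted as the 4-methoxyphenyl member's barrier less the phenyl member's, changes from -1.0 kcal/mol to -1.1 kcal/mol, by 0.1 kcal/mol.

Over 327 counted pairs, made of 313 reactions of this class, by size, the median move is 6.9 kcal/mol for a barrier and 0.7 kcal/mol for a gap, and eight gaps of ten move by 1.8 kcal/mol or less; of the 238 pairs whose gap is called at B3LYP/def2-SVP, the order is kept at B3LYP-D3(BJ)/def2-SVP by 184, turned round by 11 and too close to call for 43; this pair is one of those counted.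

For a further pair of this class, take the gap at B3LYP/def2-SVP as the estimate of the gap at B3LYP-D3(BJ)/def2-SVP, usually to within 1.8 kcal/mol; a barrier by itself moves by 6.9 kcal/mol in the median, at least twice as far as a gap (0.7 kcal/mol); these numbers leave aside how near either level comes to the truth.

This pair's gap moves by 0.1 kcal/mol, within the 1.8 kcal/mol that eight of ten keep; at B3LYP/def2-SVP the two are too close to call; at B3LYP-D3(BJ)/def2-SVP the 4-methoxyphenyl member has the lower barrier.

How often such an estimate holds was counted on some computed cases of the class; for further cases it may hold less often.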